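`C[C:7]1=[C:6](F)[CH2:1][C:2](=O)[O:4][CH2:8]1>>C[C:7]([C:6](F)=[CH2:1])=[CH2:8].O=[C:2]=[O:4]`

`COc1ccc([C:6]2=[C:7](C)[CH2:8][O:4][C:2](=O)[CH2:1]2)cc1>>COc1ccc([C:6]([C:7](C)=[CH2:8])=[CH2:1])cc1.O=[C:2]=[O:4]`

As drawn, from left to right, either reaction is a retro-hetero-Diels-Alder loss of carbon dioxide from a 3,6-dihydro-2-pyranone to a diene.

The two starting molecules differ at one atom: C6 carries a fluorine atom in the fluoro member and a 4-methoxyphenyl group in the 4-methoxyphenyl member. Everything else in the drawing is shared. Each starting molecule is a six-membered cyclic ester. Going round the ring from the carbonyl carbon C2, the atoms run to the ring oxygen O4, the methylene C8, then C7, which carries a methyl group, then C6, the methylene C1, and back to C2. C6 and C7 share the ring double bond.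

Two bonds break, C1-C2 and C8-O4, and no bond forms between atoms that were apart. The four carbons C1, C6, C7 and C8 stay joined as an open chain. C1-C6 rises to a double bond, C7-C8 rises to a double bond, and C6-C7 drops to a single bond. O4-C2 rises to a double bond as well.

The changed group sits on C6. That atom belongs to neither breaking bond; it stands next to C1, which loses its bond to C2.

The products are carbon dioxide, made of C2, O4 and the carbonyl oxygen, and a diene that keeps the fluorine atom or the 4-methoxyphenyl group on C6.

The level and the medium stay the same throughout: B3LYP-D3(BJ)/def2-SVP, in the gas phase; the zero of both barriers is the reactant at its lowest located minimum; no structure is optimised anew for the other kind of energy: geometries and harmonic frequencies are those of B3LYP-D3(BJ)/def2-SVP; two barriers that lie 1.0 kcal/mol or less apart count as too close to call; for the free energies every molecule counts as an ideal gas at 1 atm and 298.15 K. In electronic energy, the fluoro member has a barrier of 38.5 kcal/mol and the 4-methoxyphenyl member one of 36.5 kcal/mol: the 4-methoxyphenyl member has the lower one, by 2.0 kcal/mol. The barriers in free energy are 36.7 kcal/mol for the fluoro member and 35.0 kcal/mol for the 4-methoxyphenyl member; the 4-methoxyphenyl member's is the lower by 1.7 kcal/mol. The fluoro member's barrier moves by -1.8 kcal/mol from electronic energy to free energy, the 4-methoxyphenyl member's by -1.5 kcal/mol; the 4-methoxyphenyl member's barrier less the fluoro member's makes a gap of -2.0 kcal/mol before the change and of -1.7 kcal/mol after, a move of 0.3 kcal/mol. Over 387 counted pairs, made of 306 reactions of this class, 2.1 kcal/mol is the median size of a barrier's move and 0.5 kcal/mol that of a gap's; eight of ten gaps move by 1.1 kcal/mol or less; where the gap is called in electronic energy, in 267 pairs, the order holds in free energy in 242, turns in 1 and is too close to call in 24; the count holds this pair too. If a further pair of this class is in question, the gap in free energy is usually found within 1.1 kcal/mol of the gap in electronic energy; a single barrier is another matter: its median move, 2.1 kcal/mol, is at least twice the gap's, 0.5 kcal/mol; how true the harmonic treatment is lies outside these numbers. This pair's own move of the gap, 0.3 kcal/mol, lies within the 1.1 kcal/mol of eight in ten; the order of the two holds, with the 4-methoxyphenyl member the lower in electronic energy as in free energy.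

How often such an estimate holds was counted on some computed cases of the class; for further cases it may hold less often.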